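Start with what you can read off the drawing: `C/[N:4]=[CH:5]/[O:9][c:6]1ccc(-c2cccc(F)c2)cn1>>C[N:4]([CH:5]=[O:9])[c:6]1ccc(-c2cccc(F)c2)cn1`. In the reactant, N4 carries a methyl group and is double-bonded to C5, and C5 bears one hydrogen. O9 joins C5 to C6, and C6 belongs to a pyridine ring with the ring nitrogen right beside it. The same ring carries a fluorophenyl group.

The step drawn here, read from left to right, is a Chapman rearrangement.

What has to change? C6-N4 forms and C6-O9 breaks. O9-C5 rises to a double bond, and C5-N4 drops to a single bond.

What would you expect from the structures alone? The forecaster pictured N4 attacking C6 within a tight ring of N4, C5, O9 and C6. It reasoned that the ring nitrogen beside C6 could take up negative charge and lower the barrier, and that the fluorophenyl group should help further. The forecaster expected the tight ring to stay demanding without solvent. For the energy of the step, the forecaster judged that the carbonyl and the delocalised nitrogen lone pair would make the amide markedly more stable than the imidate. It expected a clearly downhill step.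

So how high is the climb? Unless something else is named, barriers are counted from the reactant at its lowest located minimum and given in electronic energy, in the gas phase, at ωB97M-V/def2-TZVP//B3LYP-D3(BJ)/def2-SVP. For this saddle point the calculation arrives at a barrier that comes to 39.2 kcal/mol above the reactant at its lowest located minimum, in electronic energy at ωB97M-V/def2-TZVP//B3LYP-D3(BJ)/def2-SVP in the gas phase. The blind forecast of 32.0 kcal/mol for the barrier in electronic energy above the reactant at its lowest located minimum at ωB97M-V/def2-TZVP//B3LYP-D3(BJ)/def2-SVP in the gas phase proved 7.2 kcal/mol too low.

Now change the kind of energy, one term at a time. Bring in the zero-point energy and you have a barrier that comes to 37.7 kcal/mol above the reactant at its lowest located minimum, in electronic energy with zero-point energy at ωB97M-V/def2-TZVP//B3LYP-D3(BJ)/def2-SVP in the gas phase. Go on to enthalpy and you reach a barrier that comes to 37.6 kcal/mol above the reactant at its lowest located minimum, in enthalpy at ωB97M-V/def2-TZVP//B3LYP-D3(BJ)/def2-SVP in the gas phase.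

The free energy of activation is the free energy of the saddle point minus that of the reactant, the quantity that enters the rate of the step. Here you get a barrier that comes to 38.1 kcal/mol above the reactant at its lowest located minimum, in free energy (harmonic, 1 atm) at ωB97M-V/def2-TZVP//B3LYP-D3(BJ)/def2-SVP in the gas phase. Change the low modes and the standard state and you have a barrier that comes to 37.9 kcal/mol above the reactant at its lowest located minimum, in free energy (low modes after Grimme, 1 M) at ωB97M-V/def2-TZVP//B3LYP-D3(BJ)/def2-SVP in the gas phase.

What about the functional and the basis set? The barrier in electronic energy above the reactant at its lowest located minimum in the gas phase, always with the saddle point and the minima on both sides as optimised at B3LYP-D3(BJ)/def2-SVP, comes to 39.5 kcal/mol at B3LYP-D3(BJ)/def2-SVP, 42.2 kcal/mol at M06-2X/def2-TZVP, 38.0 kcal/mol at PBE0-D3(BJ)/def2-SVP, 39.7 kcal/mol at ωB97X-D/def2-TZVP and 39.2 kcal/mol at ωB97M-V/def2-TZVP. Now set one of them against the level of the geometry: from B3LYP-D3(BJ)/def2-SVP to M06-2X/def2-TZVP//B3LYP-D3(BJ)/def2-SVP the barrier, counted from the reactant at its lowest located minimum, rises by 2.7 kcal/mol; both barriers are in electronic energy in the gas phase.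

And a solvent around the molecule? At B3LYP-D3(BJ)/def2-SVP, in electronic energy, the SMD (solvation model based on density) continuum model of acetonitrile in place of the gas phase lowers the barrier, counted from the reactant at its lowest located minimum, by 3.1 kcal/mol.

Where does the step lead? The path ends with a reaction energy that comes to -21.1 kcal/mol between the minima at the two ends of the path, in electronic energy at ωB97M-V/def2-TZVP//B3LYP-D3(BJ)/def2-SVP in the gas phase. The step also has a reaction energy that comes to -22.0 kcal/mol between the reactant and the product, each at its lowest located minimum, in electronic energy at ωB97M-V/def2-TZVP//B3LYP-D3(BJ)/def2-SVP in the gas phase. The blind forecast of -17.0 kcal/mol for the reaction energy in electronic energy between the reactant and the product, each at its lowest located minimum at ωB97M-V/def2-TZVP//B3LYP-D3(BJ)/def2-SVP in the gas phase proved 5.0 kcal/mol too high.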